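I take the reaction as drawn: `C([C@H](COc1nscc1)O)N([C:4](=[O:7])[O:3][C:1]([CH3:2])(C)C)C(C)(C)C>>[C:1](=[CH2:2])(C)C.C([C@@H](CN(C(C)(C)C)[C:4]([OH:7])=[O:3])O)Oc1ccsn1`. The forecaster pictured O7 reaching back for H2 on a methyl group of the tert-butyl unit. Read left to right, the step is a loss of isobutene from a tert-butyl carbamate.

I read the labels now. C1 is the quaternary carbon of the tert-butyl group on O3. C2 is one of its three methyl carbons, and H2 sits on C2. C4 is the carbamate carbon. It carries O3, O7 and the nitrogen. That nitrogen bears a second tert-butyl group and a side chain with a hydroxyl group. The side chain ends in a five-membered ring holding sulfur and nitrogen.

Two products stand on the right of the arrow. One is isobutene, with C1 and C2 joined by a double bond. The other keeps C4, with O3 as its carbonyl oxygen and the former H2 on O7. Three drawn bonds form or break. O7-H2 forms. C1-O3 breaks. C2-H2 breaks. C1-C2 gains double-bond character, C4-O7 drops to a single bond, and O3-C4 becomes a double bond.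

Now the forecast. The forecaster reasoned that C1-O3 should stretch well ahead of the proton transfer. It reasoned that this would leave a carbocation-like tertiary carbon opposite a carbamate-like anion. The tertiary centre should stabilise that charge separation and let C1-O3 stretch. The forecaster expected H2 to stay closer to C2 than to O7. The forecaster reasoned that the nitrogen lone pair should donate into the carbonyl and make O7 more basic. That donation should lower the barrier somewhat. The forecaster argued that the gas phase would offer no support for the charge separation and would work against that gain.

The reasoning stops there. I turn to the calculation, and counting starts at the reactant-side minimum, with gas-phase free energy (298 K, 1 atm, low modes after Grimme). The energies and geometries rest on a neural network potential, OrbMol v2. The potential imitates ωB97M-V in def2-TZVPD. A small network taught on like steps at the potential's target DFT level adjusted the electronic energies and left the geometries unchanged.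

Geometry comes first. I begin with the breaking carbon-oxygen bond. The reactant has C1-O3 at 1.47 Å at the start of the path. The transition state shows C1-O3 at 2.16 Å. On that bond, the forecast of 2.30 Å for C1-O3 came out 0.14 Å too long.

Next I take the carbon-hydrogen bond. The reactant has C2-H2 of length 1.09 Å at the path's start. The saddle point shows a C2-H2 distance of 1.25 Å. The guess of 1.27 Å for C2-H2 came out 0.02 Å too long.

I look at the forming bond now. The transition state has an O7-H2 separation of 1.40 Å. In the product I find O7-H2 of length 0.98 Å in the path's last minimum.

Lengths are done, so I move to bond orders. Bond orders are Wiberg values, by GFN2-xTB. For the three drawn changes I read a bond order of 0.22 for C1-O3 at the saddle, a bond order of 0.55 for C2-H2 and a bond order of 0.28 for O7-H2. The three remaining bonds on my list carry a bond order of 1.35 for C4-O7, a bond order of 1.35 for O3-C4 and a bond order of 1.35 for C1-C2.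

Energies remain. The step has a 6.5 kcal/mol reaction energy from one end of the path to the other, where the products lie together as one complex. The last question is the height of the climb. The step needs a 34.5 kcal/mol barrier. The blind forecast of 35.0 kcal/mol for the barrier turned out 0.5 kcal/mol too high. A single starting conformer lies behind the barrier. The drawing leaves out a hydrogen bond from a hydroxyl hydrogen to O3, present at all three points. Thermal terms stem from the potential without the correction.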